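The question is which path the step `C[C:1](C)([OH:8])[C@H:6](O)[C:9](=O)O>>C[C:1](C)([C:9](=O)O)[CH:6](O)[OH:8]` follows and how high its barrier stands. As drawn, C1 carries two methyl groups and the hydroxyl oxygen O8. Its neighbour C6 carries a hydrogen, a second hydroxyl group and the carboxyl carbon C9. On the other side of the arrow, C1 bears the carboxyl group and its two methyl groups, while C6 bears two hydroxyl groups. The C1-C6 bond links the two centres in both structures. So C1-O8 and C6-C9 break, and C1-C9 and C6-O8 form.

From these structures one would expect a double shift across the C1-C6 bond, with both groups bridging it in a single transition state. The forecaster reasoned that an uncharged, uncatalysed exchange would be costly. The carboxyl carbon should be a poor bridging group for lack of a lone pair to donate. The hydroxyl oxygen should bridge readily through a lone pair. The two methyl groups on C1 should stabilise the partial positive charge that would build as C1-O8 lengthens. The forecaster concluded that C1-O8 would stretch first and that C6-C9 would break somewhat later. The groups should move out of step yet pass through no intermediate, so the path should keep to one stage. The forecaster judged the reaction to be close to thermoneutral, so the transition state should lie near the middle of the path.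

Energies are given in electronic energy at B3LYP-D3(BJ)/def2-SVP in the gas phase, unless something else is named, and a barrier is counted from the minimum at the reactant end of the path. The bond orders are of Wiberg's kind, in the IAO basis and the charges are IAO charges. Along the computed path the bonds to look at are C1-O8 and C6-C9, the two that break: 1% into the stretch of the path in which the bonds change, the electronic energy at B3LYP-D3(BJ)/def2-SVP in the gas phase stands at 25.6 kcal/mol above the minimum at the reactant end of the path; C1-C9 is 2.60 Å long (bond order 0.01), C6-O8 is 2.35 Å long (0.03), C6-C9 is 1.81 Å long (0.79), C1-O8 is 1.53 Å long (0.91).

Where does the transition state lie? The transition state comes at 49% of the stretch of the path in which the bonds change. The blind forecast that the transition state would be central holds: the four forming and breaking bonds have made 49% of their change in bond order at the transition state, on average: by that measure (under 40% early, over 60% late) it is central; where it lies on the way, in per cent of the stretch, is another measure. At the saddle point attention turns to C1-C9 and C6-O8, the two that form: 49% into the stretch of the path in which the bonds change, the electronic energy at B3LYP-D3(BJ)/def2-SVP in the gas phase stands at 94.7 kcal/mol above the minimum at the reactant end of the path; C1-C9 is 2.27 Å long (bond order 0.25), C6-O8 is 2.06 Å long (0.26), C6-C9 is 2.29 Å long (0.20), C1-O8 is 2.01 Å long (0.32). At 49% of that stretch the path is not yet at its end: the energy there lies 102.2 kcal/mol above the minimum at the product end of the path. The calculation reports a -7.5 kcal/mol reaction energy in electronic energy between the minima at the two ends of the path at B3LYP-D3(BJ)/def2-SVP in the gas phase. At this level the reaction is more downhill than the forecaster's guess of close to thermoneutral.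

How high is the barrier? The calculation gives a 99.7 kcal/mol barrier in electronic energy above the minimum at the reactant end of the path at ωB97M-V/def2-TZVP//B3LYP-D3(BJ)/def2-SVP in the gas phase. Beside it stands a 94.7 kcal/mol barrier in electronic energy above the minimum at the reactant end of the path at B3LYP-D3(BJ)/def2-SVP in the gas phase. The blind forecast of 57.0 kcal/mol for the barrier in electronic energy above the minimum at the reactant end of the path at B3LYP-D3(BJ)/def2-SVP in the gas phase was 37.7 kcal/mol too low.

Do the bonds change together or one after the other? Along the path C6-C9 changes before C6-O8, and along the path C1-C9 lags behind C6-C9. Along the path C6-O8 lags behind C1-O8. In figures, C6-C9 is half changed at 33% of the stretch of the path in which the bonds change, and C6-O8 is half changed at 62% of that stretch. As for the two bonds that break, the blind forecast that C1-O8 would change before C6-C9 along the path has the numbers leaning against it: they put C6-C9 ahead, though not by enough on every measure for a firm call. On the form of the path, the forecast that the path would run in one stage holds: the path has a single stage.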